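Let us start with what stands on the board. The reactant is `c1coc([C:7]([O:6][CH2:3][CH:2]=[CH2:9])=[CH2:5])n1`, the product `c1coc([C:7](=[O:6])[CH2:5][CH2:9][CH:2]=[CH2:3])n1`. C7 carries three things: the oxazole ring, the terminal methylene C5 through a double bond, and the ether oxygen O6. O6 is joined to the methylene C3, C3 to C2, and C2 to the terminal methylene C9 through a double bond. Counting round, we have C5, C7, O6, C3, C2 and C9, six atoms in a chain with an alkene at each end.

In the product the two ends of that chain are joined and its middle is cut. C5-C9 forms. O6-C3 breaks. C7-O6 rises to a double bond, and we get a ketone next to the oxazole. C3-C2 rises to a double bond, C5-C7 drops to a single bond, and C2-C9 drops to a single bond. At the transition state the reacting atoms form a ring of six atoms, and the shape we are asking about is the boat.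

What would one say from the structures alone? The forecaster reasoned that a boat should cost something over a chair, and that the ring on C7 should give part of it back by supporting the developing carbonyl. It reasoned that a conjugating group on C7 would stretch the carbon-oxygen bond while the new carbon-carbon bond is still long, so that the breaking should lead the making. The forecaster judged that the step should be strongly downhill, so that the transition state should not be late, and it pictured partial breaking with only incipient forming as a place in the middle of the path. The forecaster expected one saddle, no intermediate, and a path in one stage.

Now we walk the path, and we need two conventions for it. For the heights, energies are given in electronic energy at B3LYP-D3(BJ)/def2-SVP in the gas phase, unless something else is named, and a barrier is counted from the minimum at the reactant end of the path. For the bonds, the bond orders are of Wiberg's kind, in the IAO basis.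

We look at the two ends of the chain and at the ether bond near the start of the stretch: 4% into the stretch of the path in which the bonds change, the electronic energy at B3LYP-D3(BJ)/def2-SVP in the gas phase stands at 14.5 kcal/mol above the minimum at the reactant end of the path; C5-C9 is 2.73 Å long (bond order 0.03), O6-C3 is 1.51 Å long (0.85).

Where is the top? The transition state lies at 41% of the stretch of the path in which the bonds change. At that place, at the transition state, O6-C3 is further along than C5-C9. The climb comes out as a barrier of 27.5 kcal/mol in electronic energy above the minimum at the reactant end of the path at B3LYP-D3(BJ)/def2-SVP in the gas phase. On the same geometries, the second method gives a barrier of 32.9 kcal/mol in electronic energy above the minimum at the reactant end of the path at ωB97M-V/def2-TZVP//B3LYP-D3(BJ)/def2-SVP in the gas phase. On the height, the blind forecast of 32.0 kcal/mol for the barrier in electronic energy above the minimum at the reactant end of the path at B3LYP-D3(BJ)/def2-SVP in the gas phase was 4.5 kcal/mol too high. The blind forecast that the transition state would be central holds: judged by how far the bond changes have come, the transition state is central.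

Beyond the top we keep our eyes on the same two distances, on the product side of the saddle: 74% into the stretch of the path in which the bonds change, the electronic energy at B3LYP-D3(BJ)/def2-SVP in the gas phase stands at 15.3 kcal/mol above the minimum at the reactant end of the path; C5-C9 is 2.00 Å long (bond order 0.72), O6-C3 is 2.26 Å long (0.10).

Do the two bonds change in any sequence? O6-C3 is half changed at 37% of the stretch of the path in which the bonds change, and C5-C9 is half changed at 56% of that stretch. As for the sequence, the blind forecast that O6-C3 would change before C5-C9 along the path holds: along the path C5-C9 lags behind O6-C3.

What remains is the form of the path as a whole: the forecast that the path would run in one stage holds: the path has a single stage.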